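How high is the barrier when the amide bond of this molecule turns? `[C:6]([C@@H:3]1CC[CH2:4][N:8]1[C:7](=[O:5])[CH2:1]CCC1C(=O)c2ccccc2C(=O)C=1C)(=[O:2])OC(C)(C)C` A methyl-substituted naphthoquinone carries a methylene chain that ends at C1, and C1 is bonded to the carbonyl carbon C7, which holds O5. C7 is bonded to N8, the nitrogen of a pyrrolidine ring, and the moving part is C7-N8. No bond forms or breaks: this is a turn around the carbon-nitrogen bond in a tertiary amide. On N8 sit C3, the ring carbon bearing a tertiary butyl ester through C6, and C4, a ring methylene; O2 is the carbonyl oxygen of that ester. The neural network potential OrbMol v2 provided energies and geometries.

The forecaster read C7-N8 as a proline-type amide bond and took the starting form for the usual rotamer, with the ester-bearing C3 on the side of O5 and the ester away from C1. In the final form the forecaster pictured C3 and its ester crowding C1, a penalty judged modest because the flexible chain could turn away, and the end was placed slightly uphill. The distant quinone tether was thought unlikely to alter that difference much. The barrier was traced to breaking the conjugation between the nitrogen lone pair and the carbonyl, and an isolated molecule, with nothing around it to stabilise the polar ground state, was taken to have a lower one than in polar surroundings. The electron-withdrawing ester and ground-state strain were counted as further reductions. At the saddle point the forecaster saw the nitrogen pyramidalising and C7-N8 stretching to almost a single-bond length as its partial double bond was lost.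

Numbers mean gas-phase electronic energy, measured from the starting minimum. The rotation demands a climb of 19.1 kcal/mol to the saddle point. The path was traced from a single starting conformer. For the barrier the guess was 17.5 kcal/mol, 1.6 kcal/mol too low. The step ends 2.4 kcal/mol above its start, leaving 16.7 kcal/mol for the reverse step. The guess for the end minus the start, 0.8 kcal/mol, ended up 1.6 kcal/mol too low.

The geometry along the path comes next. C3 and C4 trade places: C3 is on the side of O5 in the starting form, C4 in the final form. The torsion angle O5-C7-N8-C4 goes from about 180° in the starting form to 58° at the top of the barrier and to about 0° in the final form, and the dihedral angle O5-C7-N8-C3 moves from about -5° through -62° at the top of the barrier to about 180°. At the top of the barrier both groups on N8 lean toward O5, one on each face of the carbonyl plane. The angle sum at N8 goes from 360° in the starting form to about 330° at the top of the barrier and to 360° in the final form. C7-N8 is 1.44 Å at the top of the barrier, against 1.35 Å in the starting form and 1.36 Å in the final form. For the axis at the transition state the guess was 1.45 Å, 0.01 Å too long. The remaining bonds at the carbonyl carbon take part as well. In the starting form C7-C1 is 1.52 Å, at the top of the barrier 1.50 Å, in the final form 1.52 Å, and in the starting form C7-O5 is 1.23 Å, at the top of the barrier 1.21 Å, in the final form 1.22 Å. The potential imitates ωB97M-V in def2-TZVPD. A turn about C3-C6 comes with the motion: in the starting form the torsion angle N8-C3-C6-O2 is about 150°, at the top of the barrier -110°, in the final form about -40°. Only one of the two paths over the top was followed.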